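A: Start with the drawing: `[H]/N=[C:4](\C)[C@H:6](C)[C:5](=O)[OH:2]`. C6 is the middle carbon. It carries a methyl group and a hydrogen, and it is joined to C4 on one side and to C5 on the other. C4 is the imine carbon, with its own methyl group and the nitrogen. C5 is the acid carbon, with the carbonyl oxygen and the hydroxyl oxygen O2.

B: And the products?

A: `C[CH:6]=[C:5]=O` and `[H]/N=[C:4](\C)[OH:2]`. C4-O2 forms, C6-C4 breaks, C5-O2 breaks. The hydroxyl hydrogen is drawn on O2 on both sides of the arrow. C4, C6, C5 and O2 make up the ring of four atoms at the transition state.

B: What would one say from the drawing alone, without a number?

A: A forecaster reasoned that the imine carbon is electrophilic and the hydroxyl oxygen a nucleophile, so that O2 would move onto C4 as the opening motion. It expected C5-O2 to lengthen decisively only once the new bond had real character. The path should then run in two stages over a single saddle, an addition-like one and then a fragmentation. The forecaster judged that the saddle would come after the oxygen had largely attached, and it expected a late transition state for that reason. The forecaster thought the four-membered arrangement, the two cleavages and the cumulene product would be costly, and it guessed a barrier accordingly.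

B: Then set the conventions and walk the path.

A: On energies, the level is B3LYP-D3(BJ)/def2-SVP in the gas phase and the energies are given in electronic energy, unless something else is named; a barrier is counted from the minimum at the reactant end of the path. On the bonds, by bond order is meant the Wiberg bond order in the IAO basis, by charge the IAO charge.

B: Where do O2 and its two carbon partners stand on the way up?

A: Look at the three changing bonds of the ring: 25% into the stretch of the path in which the bonds change, the electronic energy at B3LYP-D3(BJ)/def2-SVP in the gas phase stands at 49.8 kcal/mol above the minimum at the reactant end of the path; C4-O2 is 1.96 Å long (bond order 0.15), C6-C4 is 1.60 Å long (0.91), C5-O2 is 1.52 Å long (0.83).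

B: How high is the top?

A: The calculation gives an 88.4 kcal/mol barrier in electronic energy above the minimum at the reactant end of the path at B3LYP-D3(BJ)/def2-SVP in the gas phase. On the same geometries the second level yields an 86.9 kcal/mol barrier in electronic energy above the minimum at the reactant end of the path at ωB97M-V/def2-TZVP//B3LYP-D3(BJ)/def2-SVP in the gas phase.

B: And against the number given blind?

A: The blind forecast of 46.0 kcal/mol for the barrier in electronic energy above the minimum at the reactant end of the path at B3LYP-D3(BJ)/def2-SVP in the gas phase lies 42.4 kcal/mol under the calculated value.

B: Where on the path does that top sit?

A: The transition state lies at 58% of the stretch of the path in which the bonds change. Regarding its position, the blind forecast that the transition state would be late does not hold: judged by how far the bond changes have come, the transition state is central.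

B: Do the two breaking bonds go one after the other?

A: For that pair, along the path C6-C4 lags behind C5-O2.

B: And the two bonds at O2?

A: Concerning their sequence, the blind forecast that C4-O2 would change before C5-O2 along the path stays open: the calculation does not settle it.

B: Is there a break in the course of the path?

A: As to its shape, the forecast that the path would run in two stages does not hold: the path runs in one stage.

B: Finish at the product end. What remains between the two fragments?

A: Look at the same three distances once more: 98% into the stretch of the path in which the bonds change, the electronic energy at B3LYP-D3(BJ)/def2-SVP in the gas phase stands at 56.2 kcal/mol above the minimum at the reactant end of the path; C4-O2 is 1.37 Å long (bond order 1.01), C6-C4 is 2.37 Å long (0.08), C5-O2 is 2.33 Å long (0.04).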